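In the step `C/[N:3]=[C:2](\C)[O:7][C:1](=O)c1ccco1>>C[N:3]([C:2](C)=[O:7])[C:1](=O)c1ccco1`, a methyl group sits on N3, a second methyl group sits on C2, and a furan ring sits on C1, joined through the ring carbon next to the ring oxygen. The step drawn here, read from left to right, is a Mumm rearrangement. In the reactant, C2 is bonded to its methyl group, to N3 by a double bond and to O7 by a single bond. O7 links C2 to C1, a carbonyl carbon, so the two carbons C2 and C1 share this one oxygen as a bridge. N3 has two carbon partners here, its methyl group and C2. The new bond N3-C1 forms and O7-C1 breaks, so C1 passes from O7 to N3. C2-O7 rises to a double bond, and C2-N3 drops to a single bond. In the product, N3 has three carbon partners: its methyl group, C2 and C1. C2 and C1 are then two carbonyl carbons bonded to the same nitrogen, C2 as part of an acetyl group and C1 as the carbonyl carbon attached to the furan ring. No structure was relaxed in a solvent model: each such model acts on the gas-phase geometries as they are; barriers are heights above the reactant at its lowest located minimum; barriers are told in electronic energy, at B3LYP-D3(BJ)/def2-SVP. The barrier of this step is 18.1 kcal/mol in a conductor-like polarizable continuum model of acetonitrile, 17.5 kcal/mol in the SMD (solvation model based on density) continuum model of acetonitrile, and the shift is -0.6 kcal/mol. Taking the 155 counted steps of the class together, the median shift of the barrier is -0.5 kcal/mol; eight of ten lie between -0.8 kcal/mol and -0.3 kcal/mol; this step belongs to those counted and lies within that span. For a further step that belongs to this class, the barrier in the conductor-like model of acetonitrile less 0.5 kcal/mol serves as the estimate of the one in the SMD model of acetonitrile, plus or minus 0.3 kcal/mol, the span's greatest distance from the median; the margin takes up the spread of the shift: how near a continuum model comes to a real solvent is another matter; the margin of this class is larger than half of its median shift (0.3 kcal/mol against 0.5 kcal/mol): in eight of ten counted steps the barrier shifts the same way, by -0.8 kcal/mol at one end and -0.3 kcal/mol at the other. Worked through for this step, 18.1 kcal/mol less 0.5 kcal/mol equals 17.6 kcal/mol, beside 17.5 kcal/mol computed in the SMD model of acetonitrile; the two lie 0.1 kcal/mol apart, inside the margin; had nothing been taken off, 0.6 kcal/mol would lie between the two.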